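Which bonds change in this step? Here it is: `[Pd:5](<-[C:1]1N(C)C(C)=C(N1C)C)([Br:4])[C@H:2]([CH2:3]c1cc2c(=O)c(c3SCn3c2cc1N1CCNCC1)C(O)=O)C(=O)OC>>[PdH:5]<-1(<-[C:1]2N(C(=C(N2C)C)C)C)([Br:4])<-[CH:3](c2cc3c(c(c4n(CS4)c3cc2N2CCNCC2)C(O)=O)=O)=[CH:2]1C(=O)OC`

By the drawing, Pd5-H3 forms, and C3-H3 breaks; C3 joins Pd5 as part of the bound alkene. What happens here is the loss of a beta hydrogen from a palladium alkyl to the metal. At the start Pd5 carries a tetramethyl imidazolylidene carbene and bromide. OrbMol v2 (a neural network potential) provided both geometries and energies. The drawing leaves it out, but at the start H3 and C3 are already held by Pd5, an agostic contact. On the carbon chain, C2 carries a methyl ester, and C3 carries a fused aromatic framework with a carboxylic acid and a piperazine ring.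

The forecaster had the drawing, the kind of step and a note on the starting form, and no number. It reasoned that the start was already agostic, with the vacant site occupied and C3-H3 stretched, and that little remained to pay beyond moving the hydrogen onto Pd5, which pointed to a small barrier. It thought that C2, opposite the strongly donating carbene C1, held a weakened bond to Pd5 that could slip easily into a side-on hold, and that H3 arrived opposite the weakly influencing bromide, a comfortable place for a hydride. Against this it weighed the ester on C2, which pulled electron density away, strengthened the metal-alkyl bond and added a little to the barrier. It judged that the aryl group on C3 helped by conjugating with the forming double bond, though that group first had to rotate, while the far framework acted only as a mild withdrawing substituent. It pictured a saddle point fairly late in the hydrogen transfer, with Pd5-H3 already near a true hydride length and C3-H3 well stretched.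

Now turn to the calculation. OrbMol v2 imitates ωB97M-V/def2-TZVPD, and a small network taught at this level on similar steps corrected the electronic energies. Energies come first, then distances. Energies are gas-phase electronic energy, measured from the starting minimum. The hydrogen transfer takes a climb of 3.7 kcal/mol to the saddle point. The barrier comes from one initial conformer. For the barrier the guess was 5.0 kcal/mol, 1.3 kcal/mol too high. The end minus the start is 0.9 kcal/mol, too little to call one the lower. In one direction, forward or back, the barrier is near the error of the method. Zero-point energy is not part of the electronic energies, while a hydrogen moves in this step.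

Follow the hydrogen next. Before the step C3-H3 is 1.21 Å, at the saddle point 1.69 Å. The guess for C3-H3 at the saddle point, 1.50 Å, turned out 0.19 Å too short. Pd5-H3 passes from 1.56 Å at the saddle to 1.54 Å after the step. On Pd5-H3 in the transition structure the forecaster gave 1.62 Å, which is 0.06 Å too long.

Then watch the carbon pair turn into the alkene. Pd5-C3 moves from 2.29 Å before the step to 2.24 Å at the saddle point. Pd5-C2 is 2.05 Å before the step, 2.14 Å in the transition structure and 2.23 Å after the step. C2-C3 goes from 1.48 Å before the step to 1.41 Å at the transition state and to 1.37 Å after the step. The other two ligands move as well. Pd5-Br4 goes from 2.45 Å before the step to 2.51 Å at the transition state and to 2.55 Å after the step. Pd5-C1 moves from 2.06 Å through 2.03 Å at the saddle point to 1.99 Å. Last comes the arrangement around the metal. The angle C1-Pd5-H3 goes from 89° in the transition structure to 80° after the step. The bound alkene ends with its two groups on opposite sides of the double bond. At the start C2 stands across Pd5 from C1, at the end the former H3 from Br4, and no rearranged form was examined.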